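As a synthetic chemist I start with the drawing, and the step as drawn is `CC(C)O[C:4](/[CH:1]=[CH:5]\[CH:8]=[CH2:9])=[C:2]=O>>CC(C)O[C:4]1=[CH:1][CH:5]=[CH:8][CH2:9][C:2]1=O`. The isopropoxy group sits on C4, and C4 is bonded to the ketene carbon C2 on one side and to the chain carbon C1 on the other. C2 carries only its oxygen besides C4. The chain carbons C1, C5 and C8 each carry one hydrogen, and C9 at the other end is a bare methylene. The isopropoxy group is the only substituent on the whole carbon skeleton.

The product has C2 joined to C9, so a six-membered ring closes, and C2 ends up as a ring ketone with the isopropoxy carbon C4 right beside it. C2-C9 is the new bond. C2-C4, C1-C5 and C8-C9 each drop to a single bond, and C4-C1 and C5-C8 each rise to a double bond. As drawn, from left to right, this step is a six-electron ring closure of a dienylketene to a cyclohexa-2,4-dienone.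

How much of a climb lies between the open ketene and the ring ketone? If the same structures go to another level, what number comes back, and how far is it from the first? I want those answers before I quote any barrier from a paper. The saddle point and the minima on both sides were optimised at B3LYP-D3(BJ)/def2-SVP, and every other level here is a single point on those geometries.

The level is B3LYP-D3(BJ)/def2-SVP in the gas phase and the energies are given in electronic energy, unless something else is named; a barrier is counted from the reactant at its lowest located minimum. The calculation gives a 7.3 kcal/mol barrier in electronic energy above the reactant at its lowest located minimum at B3LYP-D3(BJ)/def2-SVP in the gas phase. The same structures carry an 8.2 kcal/mol barrier in electronic energy above the reactant at its lowest located minimum at B3LYP/def2-SVP//B3LYP-D3(BJ)/def2-SVP in the gas phase. Next in line comes a 6.6 kcal/mol barrier in electronic energy above the reactant at its lowest located minimum at PBE0-D3(BJ)/def2-TZVP//B3LYP-D3(BJ)/def2-SVP in the gas phase. Then there is an 8.9 kcal/mol barrier in electronic energy above the reactant at its lowest located minimum at ωB97X-D/def2-SVP//B3LYP-D3(BJ)/def2-SVP in the gas phase. The last single point shows a 9.3 kcal/mol barrier in electronic energy above the reactant at its lowest located minimum at ωB97X-D/6-311+G(d,p)//B3LYP-D3(BJ)/def2-SVP in the gas phase.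

Now the other end of the step, the ring ketone against the open ketene. The step comes out with a reaction energy of -35.9 kcal/mol in electronic energy between the separate, relaxed molecules of the two sides at B3LYP-D3(BJ)/def2-SVP in the gas phase. Next stand a reaction energy of -35.4 kcal/mol in electronic energy between the separate, relaxed molecules of the two sides at B3LYP/def2-SVP//B3LYP-D3(BJ)/def2-SVP in the gas phase and a reaction energy of -37.9 kcal/mol in electronic energy between the separate, relaxed molecules of the two sides at PBE0-D3(BJ)/def2-TZVP//B3LYP-D3(BJ)/def2-SVP in the gas phase. The two remaining levels give a reaction energy of -39.4 kcal/mol in electronic energy between the separate, relaxed molecules of the two sides at ωB97X-D/def2-SVP//B3LYP-D3(BJ)/def2-SVP in the gas phase and a reaction energy of -36.7 kcal/mol in electronic energy between the separate, relaxed molecules of the two sides at ωB97X-D/6-311+G(d,p)//B3LYP-D3(BJ)/def2-SVP in the gas phase.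

Back to the climb, and to how far each level sits from the one that made the geometries. What does the dispersion term do on its own? At B3LYP-D3(BJ)/def2-SVP, in electronic energy, the D3(BJ) dispersion term moves the barrier, counted from the reactant at its lowest located minimum, by 0.9 kcal/mol, which counts as about the same. Turning to the other levels, in electronic energy in the gas phase, the change from B3LYP-D3(BJ)/def2-SVP to PBE0-D3(BJ)/def2-TZVP//B3LYP-D3(BJ)/def2-SVP moves the barrier, counted from the reactant at its lowest located minimum, by 0.6 kcal/mol, which counts as about the same. Next, in electronic energy in the gas phase, the change from B3LYP-D3(BJ)/def2-SVP to ωB97X-D/def2-SVP//B3LYP-D3(BJ)/def2-SVP raises the barrier, counted from the reactant at its lowest located minimum, by 1.6 kcal/mol. Finally, in electronic energy in the gas phase, the change from B3LYP-D3(BJ)/def2-SVP to ωB97X-D/6-311+G(d,p)//B3LYP-D3(BJ)/def2-SVP raises the barrier, counted from the reactant at its lowest located minimum, by 2.0 kcal/mol.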